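Bonds to make and break in `[CH3:9][OH:6].C1CC1[N:1]=[CH2:4]>>[CH2:9]=[O:6].C1CC1[NH:1][CH3:4]`: H9-C4 and H6-N1 form, H9-C9 and O6-H6 break. As drawn, from left to right, this step is an uncatalysed transfer of two hydrogens from an alcohol to an imine.

The alcohol is methanol, `[CH3:9][OH:6]`. Its carbon, C9, carries three hydrogens, and H9 is the one of them that is transferred. Its oxygen, O6, carries a single hydrogen, H6, and that one is transferred as well. The other two hydrogens on C9 stay where they are.

The imine is `[CH2:4]=[N:1]C1CC1`. Its double bond runs between C4 and N1. C4 is a methylene end, with two hydrogens and no other substituent. N1 carries no hydrogen; its other substituent is a cyclopropyl group, a three-membered carbon ring attached through one ring carbon. None of the ring's bonds changes between the two sides of the equation. Both molecules are neutral as drawn, with no formal charge on any atom.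

H9 passes from carbon to carbon, C9 to C4. H6 passes from oxygen to nitrogen, O6 to N1. So each end of the imine double bond receives one hydrogen, and each of the two methanol atoms gives one up. No bond joins C9 to C4 or O6 to N1 on either side of the equation, and two separate molecules stand on the right as well.

C9-O6 rises to a double bond, giving formaldehyde, `[CH2:9]=[O:6]`, with two hydrogens left on C9 and none on O6. C4-N1 drops to a single bond, giving the secondary amine `[CH3:4][NH:1]C1CC1`, in which C4 is now a methyl carbon and N1 bears the former H6.

Counted from the separated molecules: electronic energies, gas phase, geometries from B3LYP-D3(BJ)/def2-SVP throughout. Between B3LYP/def2-SVP and B3LYP-D3(BJ)/def2-SVP this step's barrier moves by -5.1 kcal/mol: from 25.9 kcal/mol to 20.8 kcal/mol. Over 92 steps of the class, computed alike, that change has a median of -6.3 kcal/mol; its middle eight tenths run from -7.8 kcal/mol to -5.1 kcal/mol: this step lies at the upper edge of that span. Add the class's median to a barrier at B3LYP/def2-SVP: in eight of ten or more of these steps the sum lay within 1.5 kcal/mol of the barrier at B3LYP-D3(BJ)/def2-SVP; on a next step of the class allow for as much. For this step too the sum came within the allowance: 19.6 kcal/mol, 1.2 kcal/mol from its barrier at B3LYP-D3(BJ)/def2-SVP; taken as it is, the barrier at B3LYP/def2-SVP misses that at B3LYP-D3(BJ)/def2-SVP by 5.1 kcal/mol; this step is one of the 92 steps counted. With the geometries unchanged, a better level, ωB97M-V/def2-TZVP, gives this step a barrier of 32.1 kcal/mol.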